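`C[C:4]#[N+:7][S-:8].C[C:5](C)=[CH:9]c1ncco1>>C[C:4]1=[N:7][S:8][C@H:9](c2ncco2)[C:5]1(C)C`

`C[C:4]#[N+:7][S-:8].C[C:5](C)=[CH:9]C=O>>C[C:4]1=[N:7][S:8][C@H:9](C=O)[C:5]1(C)C`

The two reactions drawn here belong to one class: read from left to right, each is a 1,3-dipolar cycloaddition of a nitrile sulfide to an alkene.

Same in both: the partner on the left, a nitrile sulfide whose chain runs C4, N7, S8, with a methyl group on C4, a formal plus charge on N7 and a formal minus charge on S8. Same too: the alkene's C5, which bears two methyl groups, and its double bond to C9, which bears one hydrogen. Two bonds form in each reaction: C4-C5 and S8-C9. Nothing drawn as a single bond breaks. C5-C9 drops to a single bond, and C4-N7, drawn triple in the nitrile sulfide, is drawn double in the product. The one change is the other group on C9. In the oxazol-2-yl member it is an oxazole ring, five-membered, joined through its carbon between the ring oxygen and the ring nitrogen; in the formyl member it is an aldehyde carbon with its oxygen and hydrogen. Either way the group sits directly on C9, an atom that gains a bond. Each product is a five-membered ring of three carbons, one nitrogen and one sulfur. Around that ring, C4 keeps its methyl group and has a double bond to N7, N7 is bonded to S8, C5 keeps both methyl groups, and C9 is a stereocentre holding the changed group, drawn with one configuration.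

At 1.0 kcal/mol or less a gap counts as too close to call; each structure is optimised at B3LYP-D3(BJ)/def2-SVP, and the harmonic frequencies are computed on it at the same level; the two barriers have the same kind of zero: the separated molecules; the level and the medium stay the same throughout: B3LYP-D3(BJ)/def2-SVP, in the gas phase; a free energy here means 298.15 K and an ideal gas at 1 atm for every molecule; at the saddle point the two molecules move as one: of two molecules' translation and rotation only one molecule's is left, and the free energy counts that loss where the electronic energy does not.

For the oxazol-2-yl member the barrier in electronic energy is 7.8 kcal/mol, for the formyl member it is 5.8 kcal/mol; the formyl member's is the lower by 2.0 kcal/mol.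

The barriers in free energy are 21.2 kcal/mol for the oxazol-2-yl member and 19.4 kcal/mol for the formyl member: the two lie 1.8 kcal/mol apart, and the formyl member has the lower barrier.

The change from electronic energy to free energy moves the oxazol-2-yl member's barrier by +13.4 kcal/mol and the formyl member's by +13.6 kcal/mol; with its sign, as the formyl member's barrier less the oxazol-2-yl member's, the gap reads -2.0 kcal/mol and then -1.8 kcal/mol: a move of 0.2 kcal/mol.

For the 522 pairs counted in this class, which 364 reactions make up, the same change of the kind of energy moves a barrier by 13.0 kcal/mol in the median and a pair's gap by 0.5 kcal/mol, sizes without sign; eight of ten gaps move by 1.0 kcal/mol or less; of the 284 pairs whose gap is called in electronic energy, the order in free energy is the same in 229, the reverse in 1 and too close to call in 54; the count takes in this pair too.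

For a further pair of this class, the gap in electronic energy stands for the gap in free energy, give or take 1.0 kcal/mol in eight cases of ten; against a gap's 0.5 kcal/mol, a barrier's own median move is 13.0 kcal/mol: twice as much or more; the 1.0 kcal/mol comes from the spread of the gaps' moves and says nothing of the error of the harmonic treatment.

For this pair the gap's move is 0.2 kcal/mol: within the 1.0 kcal/mol that covers eight cases of ten; and the order stands: the lower barrier is the formyl member's in electronic energy and in free energy.

How often such an estimate holds was counted on some computed cases of the class; for further cases it may hold less often.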